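A: In `O=c1ccn([C@H]2S[C@@H](C[OH:1])[C@@H]2CO)c(=O)[nH]1.Cn1cc[n+:5]([C:4](C)=O)c1.C[C:9](=O)[O-:6]>>C[C:4](=O)[O:1]C[C@@H]1S[C@H](n2ccc(=O)[nH]c2=O)[C@H]1CO.C[C:9](=O)[OH:6].Cn1cc[n:5]c1`, O1 is the oxygen of a hydroxyl group on a methylene, and that methylene sits on a ring carbon next to sulfur. H1 is the hydroxyl hydrogen. The ring of the substrate has four atoms, one of them sulfur. C4 is the carbonyl carbon of an acetyl group, bonded to N5 of the cationic methylimidazole ring. O6 is the negatively charged oxygen of the acetate.

B: And what has to change?

A: O1-C4 forms and H1-O6 forms; C4-N5 breaks and O1-H1 breaks.

A: As drawn, the step is an acyl transfer from an acyl imidazolium ion to an alcohol, with a carboxylate taking the proton.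

B: What would one expect from the structures alone?

A: The forecaster had the drawings, the changing bonds, the method and the questions, and no number. The forecaster reasoned that the reactants should be a tightly bound ion pair in the gas phase. The forecaster argued that this tight pairing would raise the barrier.

B: Would anything pull the other way?

A: The forecaster expected the acyl group to be extremely electrophilic and the leaving group to be excellent. It also expected a cost for bringing the three partners into line.

B: And the proton?

A: The forecaster reasoned that an alkoxide would be a much stronger base than acetate in the gas phase. The forecaster concluded that the proton should not leave ahead of bond formation. The forecaster thought that bonding to the cationic acyl carbon would make the hydroxyl strongly acidic. The forecaster pictured the proton close to shared between O1 and O6 at the saddle. The forecaster expected H1 to sit slightly nearer O1 because the hydroxyl would be only partly activated.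

B: What do the breaking bonds measure in the reactants?

A: The calculation returns C4-N5 of length 1.46 Å at the start of the path and O1-H1 measuring 0.99 Å at the start of the path.

B: And at the saddle point?

A: The optimised structure there has 1.78 Å for O1-C4 and 1.23 Å for H1-O6 and 1.55 Å for C4-N5 and 1.18 Å for O1-H1 in the transition structure. The forecast of 1.25 Å for H1-O6 proved 0.02 Å too long. On the other side of the proton, the forecast of 1.17 Å for O1-H1 proved 0.01 Å too short.

B: And the products?

A: The product side has O1-C4 of length 1.37 Å at the path's product end and H1-O6 measuring 0.99 Å at the path's product end.

B: How much bonding does the saddle point carry?

A: GFN2-xTB provided the bond orders, of Wiberg's kind. The two bonds to H1 show an O1-H1 bond order of 0.40 at the saddle and an H1-O6 bond order of 0.42. The bonds at C4 show an O1-C4 bond order of 0.44 and a C4-N5 bond order of 0.78. On the acetate, the structure has a C9-O6 bond order of 1.24.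

B: How high does the barrier lie?

A: The neural network potential OrbMol v2 provided energies and structures. The potential approximates ωB97M-V with def2-TZVPD. Each electronic energy carries a correction from a small network trained on related steps at the potential's target DFT level. Gas-phase electronic energy is meant, measured from the path's first minimum; in that minimum the molecules form a single complex. The calculation yields a barrier of 13.6 kcal/mol. The blind guess of 13.0 kcal/mol for the barrier proved 0.6 kcal/mol too low. The start is one located arrangement of the partners, in one conformer, which need not be the lowest.

B: And the balance of the whole step?

A: This step has an energy change of -8.6 kcal/mol from the first minimum to the last, with the products together as one complex. Zero-point energy is left out of the electronic energies, while a hydrogen moves in this step. A hydrogen bond that is not drawn joins H1 to a carboxylate oxygen of the acetate (one bond from C9) at the start. A hydrogen bond that is not drawn joins a hydroxyl hydrogen that stays on its atom to O6 at all three points. The path ends with the imidazole off the carbon, and a shallow adduct in between cannot be ruled out at the reference level.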